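`O=[C:4]1[CH2:9]/[C:8](=C/OC(F)(F)F)[O:3]1>>O=[C:4]=[O:3].FC(F)(F)OC=[C:8]=[CH2:9]`

`N#CC/C=[C:8]1/[CH2:9][C:4](=O)[O:3]1>>N#CCC=[C:8]=[CH2:9].O=[C:4]=[O:3]`

The two reactions drawn here belong to one class: read from left to right, each is a loss of carbon dioxide from a 4-alkylidene beta-lactone to an allene.

One group is all that changes between the two structures: the trifluoromethoxy member bears a trifluoromethoxy group at the place where the cyanomethyl member bears a cyanomethyl group. Each reactant contains a four-membered ring of three carbons and one oxygen, with a carbonyl oxygen outside the ring and an exocyclic carbon-carbon double bond. In both members the ring runs O3, C4, C9, C8: C4 is the carbonyl carbon, C9 a methylene, and C8 the carbon that holds the exocyclic double bond. Two ring bonds break, C9-C4 and O3-C8, and no new pair of atoms becomes bonded. C9-C8 rises to a double bond, and C4-O3 rises to a double bond. The changed group stands on the other end of the exocyclic double bond, an unlabelled carbon. That carbon is bonded to C8, so the group sits one atom removed from C8, on no atom that gains or loses a bond. In the trifluoromethoxy member the group is attached through its oxygen, in the cyanomethyl member through its methylene carbon. One product is carbon dioxide, made of C4, O3 and the carbonyl oxygen; the other is an allene, `C=C=COC(F)(F)F` from the trifluoromethoxy member and `C=C=CCC#N` from the cyanomethyl member.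

The geometries come from B3LYP-D3(BJ)/def2-SVP for both kinds of energy, the harmonic frequencies from the same level; all barriers here come from one level, B3LYP-D3(BJ)/def2-SVP, in the gas phase; the two barriers have the same kind of zero: the reactant at its lowest located minimum; at 1.0 kcal/mol or less a gap counts as too close to call; a free energy here means 298.15 K and an ideal gas at 1 atm for every molecule. In electronic energy, the trifluoromethoxy member has a barrier of 54.5 kcal/mol and the cyanomethyl member one of 47.6 kcal/mol; between the two lies a gap of 6.9 kcal/mol, the cyanomethyl member being the lower. The trifluoromethoxy member's barrier stands at 50.7 kcal/mol and the cyanomethyl member's at 43.6 kcal/mol in free energy; the cyanomethyl member's is the lower by 7.1 kcal/mol. The barriers move by -3.8 kcal/mol for the trifluoromethoxy member and by -4.0 kcal/mol for the cyanomethyl member between electronic energy and free energy; the cyanomethyl member's barrier less the trifluoromethoxy member's makes a gap of -6.9 kcal/mol before the change and of -7.1 kcal/mol after, a move of 0.2 kcal/mol. Over 59 counted pairs, made of 50 reactions of this class, 4.0 kcal/mol is the median size of a barrier's move and 0.6 kcal/mol that of a gap's; eight of ten gaps move by 0.8 kcal/mol or less; the order that is called in electronic energy, in 42 pairs, stands in free energy in 38, is turned round in none and is too close to call in 4; the count takes in this pair too. With a further pair of the class in view, the gap in free energy is usually found within 0.8 kcal/mol of the gap in electronic energy; against a gap's 0.6 kcal/mol, a barrier's own median move is 4.0 kcal/mol: twice as much or more; these numbers are on the change of the kind of energy alone, not on how true the harmonic treatment is. With 0.2 kcal/mol, the move of this pair's gap lies within the allowance of 0.8 kcal/mol; and the order stands: the lower barrier is the cyanomethyl member's in electronic energy and in free energy.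

How often such an estimate holds was counted on some computed cases of the class; for further cases it may hold less often.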